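Notes to self on the shift `C=[C:4](O)[C:3](=C)[C:8](O)=[O:1]>>C=[C:4](O)[O:1][C:8](O)=[C:3]=C`, starting from what the drawings show. In the reactant `C=[C:4](O)[C:3](=C)[C:8](O)=[O:1]`, C4 carries a hydroxyl group and a terminal methylene, and it is bonded to C3. C3 carries its own terminal methylene and is bonded to C8, the carbon of the acid group. C8 holds a hydroxyl group and the carbonyl oxygen O1. In the product `C=[C:4](O)[O:1][C:8](O)=[C:3]=C`, C4 keeps its hydroxyl and its methylene but now hangs on O1.

The bond list reads off directly. C4-O1 forms. C4-C3 breaks. C8-C3 rises to a double bond, which makes C3 the middle carbon of a cumulated pair of double bonds. C8-O1 drops to a single bond. The reacting atoms C4, C3, C8 and O1 form a ring of four atoms at the transition state.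

What a forecaster working from the structures alone expected: the forecaster pictured the hydroxyvinyl carbon migrating from carbon to oxygen across a three-atom unit, and it reasoned that such a shift should be costly. The forecaster thought the hydroxyl on C4 would support positive character on the migrating carbon, and it mistakenly thought the acid hydroxyl would let the three-atom unit spread negative charge over two oxygens (such a charge is shared by C3 and O1, not by the hydroxyl on the middle carbon), so the barrier was expected to come down somewhat from that of a bare hydrocarbon shift. The forecaster expected one pass over a single transition state, with no intermediate. The forecaster reasoned that loosening the old carbon-carbon bond should come before the new carbon-oxygen bond, because that loosening would create the delocalised unit that would then capture C4 at O1. The forecaster judged that the product should be the costlier side, so the transition state was expected to be late.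

Now the path itself. Two conventions before any numbers: unless something else is named, an energy here is an electronic energy at B3LYP-D3(BJ)/def2-SVP in the gas phase, and a barrier is counted from the minimum at the reactant end of the path. Also, by bond order is meant the Wiberg bond order in the IAO basis.

At the reactant end the thing to look at is how close O1 already stands to C4 and what the old bond looks like there: 3% into the stretch of the path in which the bonds change, the electronic energy at B3LYP-D3(BJ)/def2-SVP in the gas phase stands at 35.0 kcal/mol above the minimum at the reactant end of the path; C4-O1 is 2.11 Å long (bond order 0.05), C4-C3 is 1.56 Å long (0.94).

Next, where is the top? In the calculation, the transition state lies at 58% of the stretch of the path in which the bonds change. The climb comes out as an 85.9 kcal/mol barrier in electronic energy above the minimum at the reactant end of the path at B3LYP-D3(BJ)/def2-SVP in the gas phase. A single-point check on the same geometry gives an 89.9 kcal/mol barrier in electronic energy above the minimum at the reactant end of the path at ωB97M-V/def2-TZVP//B3LYP-D3(BJ)/def2-SVP in the gas phase. On the height of the climb, the blind forecast of 55.0 kcal/mol for the barrier in electronic energy above the minimum at the reactant end of the path at B3LYP-D3(BJ)/def2-SVP in the gas phase lies 30.9 kcal/mol under the calculated value.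

How do the two sigma bonds compare at the top? At the transition state, C4-C3 is less advanced than C4-O1. Tracking each bond along the path, C4-O1 reaches half of its change at 41% of the stretch of the path in which the bonds change, and C4-C3 reaches half of its change at 59% of that stretch. Turning to the sequence: the blind forecast that C4-C3 would change before C4-O1 along the path does not hold: along the path C4-C3 lags behind C4-O1. The forecast that the transition state would be late does not hold: judged by how far the bond changes have come, the transition state is central.

As for the number of stages, the forecast that the path would run in one stage holds: along the path the bonds change in one stage.

Finally the product end, where the question is what remains of the link from C4 to C3 and how the new link to O1 stands: 96% into the stretch of the path in which the bonds change, the electronic energy at B3LYP-D3(BJ)/def2-SVP in the gas phase stands at 63.3 kcal/mol above the minimum at the reactant end of the path; C4-O1 is 1.41 Å long (bond order 0.91), C4-C3 is 2.34 Å long (0.04).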